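The cyanomethyl member: `C[N+:1](=[CH2:8])[N-:3]C(=O)C(F)(F)F.N#CC[CH:5]=[CH2:4]>>C[N:1]1[CH2:8][C@@H:5](CC#N)[CH2:4][N:3]1C(=O)C(F)(F)F`

The methyl member: `C[N+:1](=[CH2:8])[N-:3]C(=O)C(F)(F)F.C[CH:5]=[CH2:4]>>C[N:1]1[CH2:8][C@@H:5](C)[CH2:4][N:3]1C(=O)C(F)(F)F`

As drawn, from left to right, either reaction is a 1,3-dipolar cycloaddition of an azomethine imine to an alkene.

One group separates the two drawings: C5 of the alkene carries a cyanomethyl group in the cyanomethyl member and a methyl group in the methyl member. The cyanomethyl group is a methylene carbon joined to a cyano group, which makes that alkene allyl cyanide; the alkene of the methyl member is propene. In each alkene, C4 is the bare methylene end of the double bond.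

The dipole is the same molecule in both reactions. Its C8 is a methylene end, double-bonded to N1. N1 carries the positive formal charge and a methyl group of its own, and it is bonded to N3. N3 carries the negative formal charge and a trifluoroacetyl group.

Two bonds form in each reaction: C8-C5 and N3-C4. C8-N1 drops to a single bond, and C5-C4 drops to a single bond. The drawing shows no bond breaking outright, and N1-N3 stays in place. The changed group therefore sits directly on a reacting atom: C5 gains a bond to C8.

Each product is a neutral five-membered ring with two neighbouring nitrogens, a pyrazolidine. In it, N1 keeps its methyl group and N3 its trifluoroacetyl group, while C5 is drawn as a stereocentre bearing the group that differs.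

The geometries come from B3LYP-D3(BJ)/def2-SVP for both kinds of energy, the harmonic frequencies from the same level; the barriers are given at B3LYP-D3(BJ)/def2-SVP, in the gas phase, all of them; the two barriers have the same kind of zero: the separated molecules; gaps of 1.0 kcal/mol or less are left uncalled; to get the zero-point-corrected energy, the harmonic vibrations' zero-point energy is added to the electronic energy.

The cyanomethyl member's barrier stands at 4.3 kcal/mol and the methyl member's at 6.6 kcal/mol in electronic energy, a gap of 2.3 kcal/mol with the cyanomethyl member as the lower.

The barriers in the zero-point-corrected energy are 5.9 kcal/mol for the cyanomethyl member and 8.2 kcal/mol for the methyl member; the gap is 2.3 kcal/mol, and the lower barrier is the cyanomethyl member's.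

With the change of the kind of energy the cyanomethyl member's barrier moves by +1.6 kcal/mol and the methyl member's by +1.6 kcal/mol; the gap, the methyl member's barrier less the cyanomethyl member's, stays at +2.3 kcal/mol: unchanged to the tenth.

Among 105 counted pairs that 134 reactions of the class form, barriers move by 1.6 kcal/mol in the median, gaps by 0.2 kcal/mol, each taken without its sign; in eight of ten pairs the gap moves by 0.5 kcal/mol at most; 79 of the pairs have a gap that is called in electronic energy: in the zero-point-corrected energy the order is kept in 79 of these, turned round in none and too close to call in none; the class's count takes in this pair too.

For a further pair of this class, the gap in the zero-point-corrected energy is estimated as the gap in electronic energy, plus or minus 0.5 kcal/mol in eight cases of ten; a barrier by itself moves by 1.6 kcal/mol in the median, at least twice as far as a gap (0.2 kcal/mol); these numbers are on the change of the kind of energy alone, not on how true the harmonic treatment is.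

This pair's own move of the gap, 0.0 kcal/mol, lies within the 0.5 kcal/mol that covers eight cases of ten; the order of the two holds, with the cyanomethyl member the lower in electronic energy as in the zero-point-corrected energy.

How often such an estimate holds was counted on some computed cases of the class; for further cases it may hold less often.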